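Each of the two ring carbons next to the oxygen of `C[c:8]1o[c:6](C)[cH:3][cH:2]1`, C8 and C6, carries a methyl group, while C2 and C3 between them carry one hydrogen each. C2 is bonded to C8, and C3 to C6. In `FC(F)[CH:7]=[O:9]` the carbonyl carbon C7 bears one hydrogen and a difluoromethyl group, and O9 is doubly bonded to C7 with no further substituent. Each of the two ring carbons that react thus holds a methyl group and the ring oxygen.

The union of the two molecules is drawn as `C[c:8]1o[c:6](C)[cH:3][cH:2]1.FC(F)[CH:7]=[O:9]>>C[C@:8]12O[C@:6](C)([CH:3]=[CH:2]1)[O:9][C@@H:7]2C(F)F`. Two bonds form, C8-C7 and C6-O9, in the same step. C7-O9 drops to a single bond, as do C8-C2 and C3-C6, and C2-C3 rises to a double bond. The six atoms C8, C2, C3, C6, O9 and C7 make up the ring of reacting atoms at the transition state. In the product the original ring oxygen bridges C8 and C6, beside a bridge C2-C3 and a bridge C7-O9, and C7 bears hydrogen, difluoromethyl, O9 and C8.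

Both paths form the same two bonds, and they differ in name: endo and exo, with difluoromethyl as the reference group. Their products differ in the configuration at C7, `C[C@]12C=C[C@](C)(O1)[C@@H](C(F)F)O2` on the endo path and `C[C@]12C=C[C@](C)(O1)[C@H](C(F)F)O2` on the exo path.

The forecaster reasoned that an endo preference would rest on orbital contact between the diene and an unsaturated group on the dienophile. It reasoned that the saturated difluoromethyl group would offer no such contact. The forecaster pictured that group close to the inner ring carbons and a ring methyl group in the endo arrangement. Its fluorine lone pairs should then face the diene, and that contact should be repulsive. The methyl groups at the bridgeheads were expected to make matters worse on the endo side. On the exo side the group would point toward the small ring oxygen, and only the aldehyde hydrogen would lie under the diene. The forecaster expected that the exo path would have the lower barrier. It expected a clear gap between the two barriers.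

Here the level is ωB97M-V/def2-TZVP//B3LYP-D3(BJ)/def2-SVP in the gas phase, energies are told in electronic energy and a barrier is measured from the separated molecules, save where something else is named. On the order of the two barriers, the blind forecast that the exo path would have the lower barrier does not hold: the barrier in electronic energy above the separated molecules at ωB97M-V/def2-TZVP//B3LYP-D3(BJ)/def2-SVP in the gas phase on the exo path, 15.5 kcal/mol, is higher than that on the endo path, 13.1 kcal/mol. The blind forecast of 1.5 kcal/mol for the gap by which the exo path would lie below the other, both barriers taken in electronic energy above the separated molecules at ωB97M-V/def2-TZVP//B3LYP-D3(BJ)/def2-SVP in the gas phase, came out 3.9 kcal/mol too large.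

With both barriers in view, the endo path is favoured over the exo path, of the paths computed, and the barrier in electronic energy above the separated molecules at ωB97M-V/def2-TZVP//B3LYP-D3(BJ)/def2-SVP in the gas phase of the endo path lies 2.4 kcal/mol below that of the exo path.

How do the two transition states compare in structure? By bond order is meant the Wiberg bond order in the IAO basis, by charge the IAO charge, at B3LYP-D3(BJ)/def2-SVP. Along the reaction path, the transition state is central in both paths. The two new bonds are the next thing to look at. At the endo transition state, C8-C7 is further along than C6-O9, and C8-C7 is further along than C6-O9 at the exo transition state. Setting the two paths side by side, the two paths are about the same in the share of its change in bond order that C8-C7 has made, the share of its change in bond order that C6-O9 has made, the charge on C8, the charge on C6, the charge on C7 and the charge on O9, all at the transition state.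

The product side comes next: the reaction energy in electronic energy between the separate, relaxed molecules of the two sides at ωB97M-V/def2-TZVP//B3LYP-D3(BJ)/def2-SVP in the gas phase on the exo path, -8.0 kcal/mol, and that on the endo path, -8.1 kcal/mol, are about the same. Finally, the barrier in electronic energy above the separated molecules at B3LYP-D3(BJ)/def2-SVP in the gas phase on the endo path, 10.9 kcal/mol, is lower than that on the exo path, 13.1 kcal/mol.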